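The question: for `O=C[C@H]1C[C@H:3]2[CH:2]=[N:9][C@@H:8]1[N:1]=[N:5]2>>O=C[C@H]1C[CH:3]=[CH:2][N:9]=[CH:8]1.[N:5]#[N:1]`, how high is the barrier, how long are the two breaking bonds at the transition state, and does that transition state come early on the path?

The forecaster could see the structures and the bonds that change, but it could see no number of the calculation. In the reactant, N1 and N5 share a double bond, and this two-atom bridge joins C8 to C3. A second bridge runs from C3 through C2 and N9 to C8, with a double bond between C2 and N9. The third bridge holds the methylene carbon and the ring carbon that bears the aldehyde group. C3-N5 and N1-C8 break, N1 and N5 leave as dinitrogen, and a six-membered ring remains. In that ring C3-C2 rises to a double bond, C8-N9 rises to a double bond, and N9-C2 drops to a single bond.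

The step drawn here, read from left to right, is a retro-Diels-Alder loss of dinitrogen from the bicyclic adduct of an azine and an alkene.

The forecaster reasoned that dinitrogen would be an ideal leaving fragment because it should gain a very strong triple bond. It reasoned that the step should be strongly downhill. The forecaster thought that both cleavages should be assisted by a conjugated diene unfolding in one motion, and it judged that this should keep the barrier modest. The forecaster expected C3-N5 to be stretched further than N1-C8. It reasoned that C8 would already be stabilized by the adjacent N9, and it pictured C3 as a plain saturated bridgehead. It reasoned that stretching C3-N5 should bring C3 and C2 into the diene. The forecaster concluded that a strongly downhill step with moderate stretching of both bonds should pass through an early transition state. The forecaster inferred one figure for the barrier and one length for each breaking bond.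

Now the height of the climb. The level is ωB97M-V/def2-TZVP//B3LYP-D3(BJ)/def2-SVP in the gas phase and the energies are given in electronic energy, unless something else is named; a barrier is counted from the reactant at its lowest located minimum. The calculation gives an 11.4 kcal/mol barrier in electronic energy above the reactant at its lowest located minimum at ωB97M-V/def2-TZVP//B3LYP-D3(BJ)/def2-SVP in the gas phase. The blind forecast of 23.0 kcal/mol for the barrier in electronic energy above the reactant at its lowest located minimum at ωB97M-V/def2-TZVP//B3LYP-D3(BJ)/def2-SVP in the gas phase lies 11.6 kcal/mol over the calculated value. The whole step comes to a -32.4 kcal/mol reaction energy in electronic energy between the separate, relaxed molecules of the two sides at ωB97M-V/def2-TZVP//B3LYP-D3(BJ)/def2-SVP in the gas phase.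

Next, the geometry of the two breaking bonds. The reactant structure has C3-N5 measuring 1.51 Å at the reactant end of the path. The saddle point has C3-N5 measuring 1.86 Å at the transition state. The forecast of 2.15 Å for C3-N5 is 0.29 Å longer than the calculated value. The same reactant structure has N1-C8 measuring 1.51 Å at the reactant end of the path. The saddle point has N1-C8 measuring 1.80 Å at the transition state. The forecast of 2.00 Å for N1-C8 is 0.20 Å longer than the calculated value.

Last comes the look of the transition state, read through its bonding. Bond orders are Wiberg bond orders in the IAO basis and charges are IAO charges, at B3LYP-D3(BJ)/def2-SVP. The two breaking bonds stand at C3-N5 with a bond order of 0.56 at the transition state and N1-C8 with a bond order of 0.59. Around the ring the structure has C3-C2 with a bond order of 1.25, C8-N9 with a bond order of 1.28 and N9-C2 with a bond order of 1.57. The departing pair of atoms has N5-N1 with a bond order of 2.34. How far has each breaking bond come? C3-N5 has covered 40% of the way to its product bond order. N1-C8 has covered 37% of the way to its product bond order. C3-N5 and N1-C8 are about equally far along at the transition state, with a synchronicity of 0.96 at the transition state. The path has a single stage. On average the two breaking bonds stand at 39% of their change in bond order at the transition state. The blind forecast that the transition state would be early holds: the transition state is early.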